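`CC(C)[C:5]#[N+:9][O-:8].C/[CH:7]=[CH:1]/C(F)(F)F`

Student: When these two molecules join into a ring, where on the way does the energy peak, and what are the two new bonds doing at each end of the path?

Tutor: Look at the ring of atoms in which the bonds change. It has five members: C5, N9 and O8 from one molecule, C1 and C7 from the other. The whole reaction is `CC(C)[C:5]#[N+:9][O-:8].C/[CH:7]=[CH:1]/C(F)(F)F>>CC(C)[C:5]1=[N:9][O:8][C@@H:1](C(F)(F)F)[C@@H:7]1C`. The three-atom partner is `CC(C)[C:5]#[N+:9][O-:8]`. In it C5 carries an isopropyl group and is drawn with a triple bond to N9, which bears a formal positive charge; O8, at the end, bears the formal negative charge. The two-atom partner is `C/[CH:7]=[CH:1]/C(F)(F)F`, an alkene in which C7 carries a methyl group and C1 carries the trifluoromethyl group.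

Now read the product, `CC(C)[C:5]1=[N:9][O:8][C@@H:1](C(F)(F)F)[C@@H:7]1C`. C5 is joined to C7, and O8 is joined to C1, so a ring closes. C5-C7 forms and O8-C1 forms; these are the two new bonds. Within the partners, C5-N9 drops to a double bond and C7-C1 drops to a single bond. In the product the isopropyl group is still on C5, the methyl group on C7 and the trifluoromethyl group on C1, next to the ring oxygen.

That leaves several things open. How far apart are the atoms of the two new bonds near the start of the stretch in which the bonds change? Where in that stretch does the transition state lie? How high is it? Does the path have any stop on the way? And what do the two new bonds look like near the product end?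

Two conventions come in here, and then we can walk. On energies, barriers are counted from the complex of the two partners; unless something else is named they are given in electronic energy, in the gas phase, at B3LYP-D3(BJ)/def2-SVP. On bonding, the bond orders are of Wiberg's kind, in the IAO basis.

Begin at the reactant end and look at the two gaps, carbon to carbon and oxygen to carbon. 4% into the stretch of the path in which the bonds change, the electronic energy at B3LYP-D3(BJ)/def2-SVP in the gas phase stands at 11.9 kcal/mol above the complex of the two partners; C5-C7 is 2.55 Å long (bond order 0.06), O8-C1 is 2.57 Å long (0.05).

Next, the top of the path. According to the calculation, the transition state comes at 35% of the stretch of the path in which the bonds change, and judged by how far the bond changes have come, the transition state is early. The geometry's own level puts there an 18.0 kcal/mol barrier in electronic energy above the complex of the two partners at B3LYP-D3(BJ)/def2-SVP in the gas phase. An energy taken on the same geometries with the second method yields a 20.4 kcal/mol barrier in electronic energy above the complex of the two partners at ωB97M-V/def2-TZVP//B3LYP-D3(BJ)/def2-SVP in the gas phase.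

You also asked, in effect, how each new bond progresses. For the carbon-carbon contact, C5-C7 reaches half of its change at 46% of the stretch of the path in which the bonds change. For the oxygen-carbon contact, O8-C1 reaches half of its change at 57% of that stretch. As to stops on the way, the path has a single stage.

Finally go to the product end and look again at the same two pairs of atoms, now as ring bonds, and at the energy. 98% into the stretch of the path in which the bonds change, the electronic energy at B3LYP-D3(BJ)/def2-SVP in the gas phase stands at 22.4 kcal/mol below the complex of the two partners; C5-C7 is 1.56 Å long (bond order 0.95), O8-C1 is 1.61 Å long (0.85).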